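Start with what the forecaster could see: two structures, the bonds that change, the level of theory and the medium. It had no number from the calculation, and you have none yet either. Here is the reaction it was shown: `Clc1ccccc1[N:8]=[N+:9]=[N-:1].FC(F)(F)OC[C:7]#[CH:6]>>FC(F)(F)OC[c:7]1[n:1][n:9][n:8](-c2ccccc2Cl)[cH:6]1`. As drawn, from left to right, this step is a 1,3-dipolar cycloaddition of an azide to an alkyne. Partner A is `[N-:1]=[N+:9]=[N:8]c1ccccc1Cl`, which bears N1, N8 and N9, and partner B is `[CH:6]#[C:7]COC(F)(F)F`, which bears C6 and C7.

Now read the drawing with me. What do you find on the azide? N1 is the terminal nitrogen, N9 is the central one, and N8 carries the benzene ring with its ortho chlorine. What do you find on the alkyne? C6 bears a hydrogen, and C7 bears the methylene arm with the trifluoromethoxy group. The drawn product joins N8-C6 and N1-C7 as new bonds. The product contains a five-membered ring with three nitrogens in a row.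

What would you forecast from that alone? The forecaster judged neither partner to be strongly activated. It reasoned that the alkyne would have to bend and the azide would have to lose its linear shape, and it expected those two costs to make up the barrier. And the two new bonds? The forecaster mistook N1 for the more nucleophilic end of the azide, which is in fact the substituted nitrogen N8, and reasoned that C7 would be the more electrophilic alkyne carbon, so on that view N1-C7 should be the shorter bond at the saddle point. The forecaster expected N8-C6 to lag slightly. And where on the path should the saddle point lie? The forecaster reasoned that the step would be strongly exothermic, so the transition state should be early with both bonds still long.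

Now to the calculation, and to geometry before energy. Take N8-C6: the optimised structure has N8-C6 measuring 2.16 Å at the transition state. The forecast of 2.33 Å for N8-C6 was 0.17 Å too long. For the bond at the other end of the azide, the structure has N1-C7 measuring 2.18 Å. The forecast of 2.22 Å for N1-C7 was 0.04 Å too long, which counts as a hit. Set the two side by side: N8-C6 at the transition state, 2.16 Å, and N1-C7, 2.18 Å, are about the same. In the finished ring the calculation has N8-C6 measuring 1.36 Å at the product end of the path and N1-C7 measuring 1.37 Å.

How high is the climb? Energies are given in enthalpy at ωB97M-V/def2-TZVP//B3LYP-D3(BJ)/def2-SVP in the gas phase and a barrier is counted from the complex of the two partners, unless something else is named. Between the frontier orbitals of the two partners stand a gap of 6.5 eV from the HOMO of partner A to the LUMO of partner B at B3LYP-D3(BJ)/def2-SVP and a gap of 6.7 eV from the HOMO of partner B to the LUMO of partner A at B3LYP-D3(BJ)/def2-SVP. What does it cost to distort each partner? The electronic distortion energy of partner B at B3LYP-D3(BJ)/def2-SVP in the gas phase, 7.3 kcal/mol, is smaller than that of partner A, 16.8 kcal/mol. Now bring in the attraction between the partners: the 16.8 kcal/mol of electronic energy to distort partner A, the 7.3 kcal/mol of electronic energy to distort partner B and the electronic interaction energy of -13.2 kcal/mol between them add up to the barrier of 10.9 kcal/mol in electronic energy above the separated molecules at B3LYP-D3(BJ)/def2-SVP in the gas phase. On the energy scale of this text, the calculation arrives at a barrier that comes to 20.4 kcal/mol above the complex of the two partners, in enthalpy at ωB97M-V/def2-TZVP//B3LYP-D3(BJ)/def2-SVP in the gas phase. The blind forecast of 24.5 kcal/mol for the barrier in enthalpy above the complex of the two partners at ωB97M-V/def2-TZVP//B3LYP-D3(BJ)/def2-SVP in the gas phase was 4.1 kcal/mol too high. The step as a whole comes with a reaction energy that comes to -68.2 kcal/mol between the minima at the two ends of the path, in enthalpy at ωB97M-V/def2-TZVP//B3LYP-D3(BJ)/def2-SVP in the gas phase.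

That leaves the look of the saddle point. For the next numbers, by bond order is meant the Wiberg bond order in the IAO basis, by charge the IAO charge, at B3LYP-D3(BJ)/def2-SVP. The two new bonds carry a bond order of 0.28 for N8-C6 at the transition state and a bond order of 0.29 for N1-C7. In the azide and the alkyne, the calculation shows a bond order of 2.13 for N9-N1 and a bond order of 2.53 for C6-C7. How far have the two new bonds come? On average the two forming bonds stand at 22% of their change in bond order. N8-C6 and N1-C7 are about equally far along at the transition state, with a synchronicity of 0.99 at the transition state. The path has a single stage. The blind forecast that the transition state would be early holds: the transition state is early.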